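`CC(=O)/[CH:6]=[CH:1]/[CH:9]=[CH2:8].C=C[CH:7]=[O:3]`

Notes to self, hetero-Diels-Alder step. The ring in which the bonds change runs C6, C1, C9, C8, O3, C7: six reacting atoms at the saddle point, which is endo, with the diene part s-cis. The four-carbon piece C6 to C8 comes from the dienone `[CH2:8]=[CH:9]/[CH:1]=[CH:6]/C(C)=O`, where C6 carries the acetyl group and C8 is the methylene end. The other two atoms, C7 and O3, are the aldehyde group of `C=C[CH:7]=[O:3]`; its vinyl group stays on C7 as a spectator. Whole step with labels: `CC(=O)/[CH:6]=[CH:1]/[CH:9]=[CH2:8].C=C[CH:7]=[O:3]>>C=C[C@@H:7]1[C@H:6](C(C)=O)[CH:1]=[CH:9][CH2:8][O:3]1`.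

Reading the drawn structures: C6-C7 forms and C8-O3 forms. C6-C1 drops to a single bond, C9-C8 drops to a single bond, C7-O3 drops to a single bond, and C1-C9 rises to a double bond. The product `C=C[C@H]1OCC=C[C@H]1C(C)=O` is a ring holding one oxygen, with vinyl and acetyl groups on neighbouring ring carbons.

Convention for everything below: the level is B3LYP-D3(BJ)/def2-SVP in the gas phase and the energies are given in electronic energy, unless something else is named; a barrier is counted from the separated molecules. The saddle point and the minima on both sides were optimised there; the other levels are single points on those structures.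

How high is the climb, and what does the product side give back? At the geometry's own level I get a 20.2 kcal/mol barrier in electronic energy above the separated molecules at B3LYP-D3(BJ)/def2-SVP in the gas phase. The product side comes out as a -17.7 kcal/mol reaction energy in electronic energy between the separate, relaxed molecules of the two sides at B3LYP-D3(BJ)/def2-SVP in the gas phase.

What does the other basis set do to these numbers? The single points show a 20.3 kcal/mol barrier in electronic energy above the separated molecules at B3LYP-D3(BJ)/6-31G(d)//B3LYP-D3(BJ)/def2-SVP in the gas phase. Beside it stands a -16.7 kcal/mol reaction energy in electronic energy between the separate, relaxed molecules of the two sides at B3LYP-D3(BJ)/6-31G(d)//B3LYP-D3(BJ)/def2-SVP in the gas phase. For the shift, in electronic energy in the gas phase, the change from B3LYP-D3(BJ)/def2-SVP to B3LYP-D3(BJ)/6-31G(d)//B3LYP-D3(BJ)/def2-SVP moves the barrier, counted from the separated molecules, by 0.0 kcal/mol, which counts as about the same.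

And the third level? Here the calculation finds a 26.7 kcal/mol barrier in electronic energy above the separated molecules at ωB97X-D/6-311+G(d,p)//B3LYP-D3(BJ)/def2-SVP in the gas phase. Its partner number is a -19.0 kcal/mol reaction energy in electronic energy between the separate, relaxed molecules of the two sides at ωB97X-D/6-311+G(d,p)//B3LYP-D3(BJ)/def2-SVP in the gas phase. Worth remembering when quoting this barrier: in electronic energy in the gas phase, the change from B3LYP-D3(BJ)/def2-SVP to ωB97X-D/6-311+G(d,p)//B3LYP-D3(BJ)/def2-SVP raises the barrier, counted from the separated molecules, by 6.5 kcal/mol.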